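`CN1[CH2:5][CH:6]=[CH:7][CH2:1]1`

What does a cyclobutyl group on C7 do to the barrier when this five-membered ring gives off a hydrogen molecule?

Good question; let us begin with the drawings. The hydrogen member is `CN1[CH2:5][CH:6]=[CH:7][CH2:1]1` and the cyclobutyl member is `CN1[CH2:5][CH:6]=[C:7](C2CCC2)[CH2:1]1`. Both rings have five atoms and carry a methyl group on the nitrogen. That nitrogen is joined to C1 and C5, the two saturated ring carbons, which hold H1 and H5. H1 and H5 leave as one molecule: H5-H1 forms while H5-C5 and C1-H1 break. The group that varies stands on C7, which is joined to C1 and C6, and C6 is joined to C5. It sits on neither carbon that loses a hydrogen, but it is a direct neighbour of C1.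

The forecaster reasoned that the group on C7 would act only through the ring's electrons. The forecaster thought a weak alkyl donor should help the transition state slightly, and it thought the reactant should receive about the same help. The forecaster concluded that the two barriers should lie essentially level, with the cyclobutyl member very slightly lower if anything.

What follows is electronic energy at ωB97M-V/def2-TZVP on geometries from B3LYP-D3(BJ)/def2-SVP in the gas phase wherever nothing else is named, with each barrier counted from the reactant at its lowest located minimum. The blind forecast that the two barriers would come out about the same does not hold: the barrier in electronic energy above the reactant at its lowest located minimum at ωB97M-V/def2-TZVP//B3LYP-D3(BJ)/def2-SVP in the gas phase for the hydrogen member, 47.4 kcal/mol, is lower than that for the cyclobutyl member, 48.7 kcal/mol. Concerning the size, the blind forecast of 0.4 kcal/mol for the gap between the two barriers in electronic energy above the reactant at its lowest located minimum at ωB97M-V/def2-TZVP//B3LYP-D3(BJ)/def2-SVP in the gas phase came out 0.9 kcal/mol too small. From the hydrogen member to the cyclobutyl member, the barrier in electronic energy above the reactant at its lowest located minimum at ωB97M-V/def2-TZVP//B3LYP-D3(BJ)/def2-SVP in the gas phase of the cyclobutyl member lies 1.3 kcal/mol above that of the hydrogen member.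

Now for the transition states. By bond order is meant the Wiberg bond order in the IAO basis, at B3LYP-D3(BJ)/def2-SVP. The group stands beside C1. The next bond to ask about is C1-H1, with H5-C5 as its counterpart. In the optimised structure, H5-C5 at the transition state of the cyclobutyl member, 1.51 Å, and C1-H1, 1.50 Å, are about the same, and H5-C5 and C1-H1 are about equally far along at the transition state of the cyclobutyl member. Turning to the hydrogen member, H5-C5 at the transition state of the hydrogen member, 1.50 Å, and C1-H1, 1.50 Å, are about the same, and at the transition state of the hydrogen member, C1-H1 and H5-C5 are about equally far along. Along the path, the transition state is central in both members.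

That leaves the new bond, H5-H1, and the evenness of the whole change: the two members are about the same in the H5-H1 distance, the H5-C5 distance, the C1-H1 distance, the mean share of their change in bond order that the three forming and breaking bonds have made and the synchronicity, all at the transition state.

The step ends at the separated products, and the reaction energy in electronic energy between the separate, relaxed molecules of the two sides at ωB97M-V/def2-TZVP//B3LYP-D3(BJ)/def2-SVP in the gas phase for the hydrogen member, 5.3 kcal/mol, is lower than that for the cyclobutyl member, 7.4 kcal/mol. The method that gave the geometries has its own pair of barriers: the barrier in electronic energy above the reactant at its lowest located minimum at B3LYP-D3(BJ)/def2-SVP in the gas phase for the cyclobutyl member, 46.3 kcal/mol, is higher than that for the hydrogen member, 45.2 kcal/mol.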